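`C[CH2:1][OH:4].C[C@@H](c1ccoc1)[CH:2]=[O:3]`

Two molecules stand on the left of this step. C1 of the alcohol carries a methyl group, the hydroxyl oxygen O4 with its hydrogen H4, and the hydrogen H1. C2 is the carbonyl carbon of an aldehyde: it is double-bonded to O3 and joined to a stereocentre that holds a methyl group and a five-membered ring with one oxygen. The reaction as drawn is `C[CH2:1][OH:4].C[C@@H](c1ccoc1)[CH:2]=[O:3]>>C[CH:1]=[O:4].C[C@@H](c1ccoc1)[CH2:2][OH:3]`. As drawn, from left to right, this step is an uncatalysed transfer of two hydrogens from an alcohol to a carbonyl group.

Reading the two sides against each other, H1-C1 breaks, O4-H4 breaks, H1-C2 forms and H4-O3 forms. C1-O4 rises to a double bond, and C2-O3 drops to a single bond. The saddle point and the minima on both sides were optimised at B3LYP-D3(BJ)/def2-SVP, and every other level is a single point on those geometries. How high is the barrier of this saddle point at each level, and how far do the numbers differ from one level to the next?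

Here the level is B3LYP-D3(BJ)/def2-SVP in the gas phase, energies are told in electronic energy and a barrier is measured from the separated molecules, save where something else is named. The geometry's own level yields a barrier that comes to 19.1 kcal/mol in electronic energy above the separated molecules at B3LYP-D3(BJ)/def2-SVP in the gas phase. With the basis set kept and another functional in place, the first single point delivers a barrier that comes to 22.5 kcal/mol in electronic energy above the separated molecules at ωB97X-D/def2-SVP//B3LYP-D3(BJ)/def2-SVP in the gas phase. The second single point keeps that functional, exchanges the basis set and delivers a barrier that comes to 25.9 kcal/mol in electronic energy above the separated molecules at ωB97X-D/def2-TZVP//B3LYP-D3(BJ)/def2-SVP in the gas phase.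

Now the two sides of the step as separate molecules. The geometry's own level yields a reaction energy of -1.8 kcal/mol in electronic energy between the separate, relaxed molecules of the two sides at B3LYP-D3(BJ)/def2-SVP in the gas phase. The first single point supplies a reaction energy of -1.9 kcal/mol in electronic energy between the separate, relaxed molecules of the two sides at ωB97X-D/def2-SVP//B3LYP-D3(BJ)/def2-SVP in the gas phase. The second supplies a reaction energy of -1.7 kcal/mol in electronic energy between the separate, relaxed molecules of the two sides at ωB97X-D/def2-TZVP//B3LYP-D3(BJ)/def2-SVP in the gas phase.

How far does each single-point barrier stand from the barrier of the geometry's own level? With B3LYP-D3(BJ)/def2-SVP as the reference, ωB97X-D/def2-SVP//B3LYP-D3(BJ)/def2-SVP gives a barrier, counted from the separated molecules, that is 3.4 kcal/mol higher, in electronic energy in the gas phase. For the second single point, with B3LYP-D3(BJ)/def2-SVP as the reference, ωB97X-D/def2-TZVP//B3LYP-D3(BJ)/def2-SVP gives a barrier, counted from the separated molecules, that is 6.8 kcal/mol higher, in electronic energy in the gas phase.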